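The forecaster could see the two drawn structures, the list of bonds that change, and the method and medium of the intended calculation. No energy, no length and no bond order lay before it. The reactant `Cc1cc(C)[nH:5][cH:8]1` is a five-membered ring with one nitrogen and two methyl groups; N5 carries one hydrogen, and the neighbouring ring carbon C8 carries H8. In the product `CC1=CC(C)=[C-:8][NH2+:5]1` the nitrogen N5 holds two hydrogens and a formal positive charge, while C8 has no hydrogen and a formal negative charge. The hydrogen therefore moves between two atoms that are bonded to each other: C8-H8 breaks and N5-H8 forms. H8, C8 and N5 make up a ring of three atoms at the transition state.

The forecaster reasoned that a hydrogen bridging two directly bonded atoms would have poor overlap with both, so that such a shift should be costly whatever its energy balance. It reasoned that the product should lie well above the reactant, since the ring's cyclic conjugation would be given up and charge would be separated. The forecaster concluded that the barrier should exceed that energy difference. The forecaster judged that the methyl groups would hardly move the barrier. It thought that the nitrogen lone pair would be tied up in the ring and could give no help in pulling the hydrogen across. From the expected energy balance the forecaster inferred that the transition state would look like the product. The bridging hydrogen was expected at about the same distance from both atoms, and the forecaster pictured it somewhat further from C8.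

The geometry comes before the energies. The starting structure has C8-H8 at 1.09 Å at the reactant end of the path, and the path ends with N5-H8 at 1.03 Å at the product end of the path. Between these two, the calculation places the saddle point with N5-H8 at 1.16 Å and C8-H8 at 1.43 Å at the transition state. For the electronic side of the picture, the bond orders are of Wiberg's kind, in the IAO basis and the charges are IAO charges, at B3LYP-D3(BJ)/def2-SVP. The calculation gives a bond order of 0.53 for N5-H8 at the transition state and a bond order of 0.33 for C8-H8. The ring bond between the two termini is drawn single on both sides, and the calculation gives a bond order of 0.91 for C8-N5. On the degree of change, the two forming and breaking bonds have made 63% of their change in bond order on average. According to the calculation, at the transition state, C8-H8 and N5-H8 are about equally far along, and the path has a single stage. The charges tell where the electrons of the old bond go. The calculation gives -0.12 e on C8 at the reactant end of the path and 0.14 e on H8. At the saddle point it gives -0.35 e on C8 at the transition state and 0.28 e on H8. The nitrogen is also part of the three-membered ring, and the calculation gives -0.22 e on N5 at the reactant end of the path and then -0.23 e on N5 at the transition state.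

Now the energies, with this convention: unless something else is named, an energy here is an electronic energy at M06-2X/def2-TZVP on geometries from B3LYP-D3(BJ)/def2-SVP in the gas phase, and a barrier is counted from the minimum at the reactant end of the path. For the step as a whole the calculation gives a reaction energy of 77.1 kcal/mol in electronic energy between the minima at the two ends of the path at M06-2X/def2-TZVP//B3LYP-D3(BJ)/def2-SVP in the gas phase. For the climb to the saddle point it gives a barrier of 89.2 kcal/mol in electronic energy above the minimum at the reactant end of the path at M06-2X/def2-TZVP//B3LYP-D3(BJ)/def2-SVP in the gas phase.

The guesses can now be taken one at a time. On the height of the climb, the blind forecast of 72.0 kcal/mol for the barrier in electronic energy above the minimum at the reactant end of the path at M06-2X/def2-TZVP//B3LYP-D3(BJ)/def2-SVP in the gas phase came out 17.2 kcal/mol too low. On the place of the saddle point along the path, the blind forecast that the transition state would be late holds: the transition state is late. On the new bond, the blind forecast of 1.28 Å for N5-H8 at the transition state came out 0.12 Å too long, which counts as a hit. On the old bond, the forecast of 1.33 Å for C8-H8 came out 0.10 Å too short, which counts as a hit.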